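In `C[C:5](C#N)=[N+:1]=[N-:4].C/[N:7]=[CH:3]/CC(F)(F)F>>C[C@@:5]1(C#N)[N:1]=[N:4][N:7](C)[C@@H:3]1CC(F)(F)F`, the reacting carbon C5 of the diazo compound carries a methyl group and a cyano group, N1 is the central nitrogen next to it, and N4 is the terminal nitrogen. In the imine, C3 carries one hydrogen and a methylene linked to a trifluoromethyl group, while N7 carries a methyl group. As drawn, from left to right, this step is a 1,3-dipolar cycloaddition of a diazo compound to an imine. Comparing the two sides of the drawing, two bonds form, C5-C3 and N4-N7. C5-N1 drops to a single bond, and C3-N7 drops to a single bond. The product is a ring of five atoms: C5, N1, N4, N7 and C3.

How high is the saddle point between these two ends? From which starting point is that height counted, and how far does the number move when the method for the energy or the surrounding medium changes?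

Every number here needs a convention: energies are given in electronic energy at ωB97M-V/def2-TZVP//B3LYP-D3(BJ)/def2-SVP in the gas phase, unless something else is named, and a barrier is counted from the separated molecules. For this step the calculation gives a barrier of 21.7 kcal/mol in electronic energy above the separated molecules at ωB97M-V/def2-TZVP//B3LYP-D3(BJ)/def2-SVP in the gas phase.

The two molecules also form a complex, and this minimum at the reactant end of the path offers a second zero. The same saddle point then carries a barrier of 27.5 kcal/mol in electronic energy above the complex of the two partners at ωB97M-V/def2-TZVP//B3LYP-D3(BJ)/def2-SVP in the gas phase. What separates the two zeros at the level of the optimised geometries? Counted from the complex of the two partners the barrier in electronic energy at B3LYP-D3(BJ)/def2-SVP in the gas phase is 7.6 kcal/mol higher than counted from the separated molecules. The depth of the complex is no sharp number here: in a double-zeta basis close partners borrow each other's basis functions, and that lowers both the complex and the transition state by a few kcal/mol against the separated molecules.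

What becomes of the barrier when the optimised structures stay as they are and only the method for the energy changes? With the saddle point and the minima on both sides kept as optimised at B3LYP-D3(BJ)/def2-SVP, the barrier in electronic energy above the separated molecules in the gas phase comes to 18.9 kcal/mol at B3LYP-D3(BJ)/def2-SVP, 19.5 kcal/mol at M06-2X/6-31G(d), 23.9 kcal/mol at M06-2X/def2-TZVP, 21.8 kcal/mol at ωB97X-D/def2-SVP and 21.7 kcal/mol at ωB97M-V/def2-TZVP. Each of these methods can then be set against the one that produced the geometries. In the first comparison, going from B3LYP-D3(BJ)/def2-SVP to M06-2X/6-31G(d)//B3LYP-D3(BJ)/def2-SVP, in electronic energy in the gas phase, moves the barrier, counted from the separated molecules, by 0.6 kcal/mol, which counts as about the same. In the second, going from B3LYP-D3(BJ)/def2-SVP to ωB97X-D/def2-SVP//B3LYP-D3(BJ)/def2-SVP, in electronic energy in the gas phase, raises the barrier, counted from the separated molecules, by 2.9 kcal/mol. In the third, going from B3LYP-D3(BJ)/def2-SVP to M06-2X/def2-TZVP//B3LYP-D3(BJ)/def2-SVP, in electronic energy in the gas phase, raises the barrier, counted from the separated molecules, by 5.0 kcal/mol.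

What does a continuum around the molecules do to the count? With the first solvent, going from the gas phase to a conductor-like polarizable continuum model of acetonitrile at B3LYP-D3(BJ)/def2-SVP, in electronic energy, moves the barrier, counted from the separated molecules, by 0.9 kcal/mol, which counts as about the same, and going from the gas phase to the SMD (solvation model based on density) continuum model of acetonitrile at B3LYP-D3(BJ)/def2-SVP, in electronic energy, moves the barrier, counted from the separated molecules, by 0.1 kcal/mol, which counts as about the same. With the second solvent, going from the gas phase to a conductor-like polarizable continuum model of toluene at B3LYP-D3(BJ)/def2-SVP, in electronic energy, moves the barrier, counted from the separated molecules, by 0.5 kcal/mol, which counts as about the same, and going from the gas phase to the SMD (solvation model based on density) continuum model of toluene at B3LYP-D3(BJ)/def2-SVP, in electronic energy, moves the barrier, counted from the separated molecules, by 0.7 kcal/mol, which counts as about the same.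

Where does the path end in energy, once the ring is closed? The step has a reaction energy in electronic energy between the minima at the two ends of the path at B3LYP-D3(BJ)/def2-SVP in the gas phase that comes to -14.6 kcal/mol. The ring closure has a reaction energy in electronic energy between the minima at the two ends of the path at ωB97M-V/def2-TZVP//B3LYP-D3(BJ)/def2-SVP in the gas phase that comes to -19.6 kcal/mol.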